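We put the structure on the board: `c1cc2c(c(c1)C(N)=O)nc(-c1cc[c:7](cc1)[C@@H:3]1[CH2:4][N:6]([CH:1](C)C)[CH2:5][CH2:8][CH2:2]1)[nH]2`. We start at the carboxamide on the benzene part of the benzimidazole, walk across the fused imidazole ring to the carbon between its nitrogens, and step from there onto a benzene ring. We leave that ring at C7, on the far side, and C7 is bonded to C3 of a saturated ring that holds N6.

The source of both geometries and energies is a neural network potential named OrbMol v2.

We trace the moving part atom by atom: C5-C8-C2-C3-C4-N6, closing back from N6 to C5.

The motion is a piperidine ring moving out of its chair.

Two atoms of this ring carry groups. C3 holds the aryl arm through C7, and N6 holds an isopropyl group through C1, while C2, C4, C5 and C8 carry hydrogens alone. C4 stands between the substituted atoms, bonded to both.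

The drawing leaves the stance of these groups open. Does the aryl arm stand axial or equatorial in the starting chair, and where does the isopropyl group stand? C7 on C3 is axial and C1 on N6 is equatorial in the starting chair. Where does the ring go when it leaves this chair? From the chair the ring goes over to a twist-boat.

Now we follow the shape along the path, and we begin at the nitrogen. What happens to the bonds around N6 on the way over? The sum of the three bond angles at N6 reads 351° in the transition state, against about 340° in the chair and about 345° in the twist-boat.

The potential was trained to match ωB97M-V in def2-TZVPD.

And how deep does the whole ring pucker along the path? The total pucker of the ring goes from 0.57 Å in the chair to 0.59 Å at the saddle and to 0.75 Å in the twist-boat. We turn to the energies.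

Gas-phase electronic energy is meant, counted from the first minimum.

We write a 10.7 kcal/mol barrier on the board.

A single initial conformer lies behind the barrier.

Beside it we write 3.1 kcal/mol for the reverse step. The second minimum sits 7.6 kcal/mol above the first. Does our starting chair have to be the ring's best one? A chair with an axial group need not be the lower of the ring's two chairs.

Other ways out of this chair, and the other chair, were not computed.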